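`FC(F)[C:6]#[N+:2][S-:4].CS[CH:8]=[CH2:9]`

A difluoromethyl group sits on C6 and a methylthio group on C8 in the reaction `FC(F)[C:6]#[N+:2][S-:4].CS[CH:8]=[CH2:9]>>CS[C@@H:8]1[C:6](C(F)F)=[N:2][S:4][CH2:9]1`. The step drawn here, read from left to right, is a 1,3-dipolar cycloaddition of a nitrile sulfide to an alkene.

The nitrile sulfide, `FC(F)[C:6]#[N+:2][S-:4]`, is a chain of three reacting atoms: C6, N2 and S4. C6 carries the difluoromethyl group and is triply bonded to N2. N2 bears a formal positive charge and has two neighbours, C6 and S4. S4 stands at the end of the chain, bears a formal negative charge and has no other substituent. The alkene, `CS[CH:8]=[CH2:9]`, is methyl vinyl sulfide, and its double bond joins C8 and C9. C8 holds the sulfur of the methylthio group and one hydrogen, while C9 is a terminal methylene carbon with two hydrogens. The reaction joins the two ends of the nitrile sulfide to the two ends of the alkene: C6 bonds to the substituted carbon C8, and S4 bonds to the methylene carbon C9. Two bonds form, C6-C8 and S4-C9. The triple bond C6-N2 becomes a double bond, and the double bond C8-C9 drops to a single bond. The nitrogen-sulfur bond remains a single bond, and the formal charges disappear. The product, `CS[C@@H:8]1[C:6](C(F)F)=[N:2][S:4][CH2:9]1`, holds a new five-membered ring made up of C6, N2, S4, C9 and C8. C6 keeps the difluoromethyl group as a ring imine carbon, and C8, now bonded to C6, C9, the sulfur of the methylthio group and one hydrogen, is a stereocentre.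

The geometries come from B3LYP-D3(BJ)/def2-SVP; the barriers, electronic energies in the gas phase, count from the separated molecules. This step's barrier is 2.1 kcal/mol at B3LYP-D3(BJ)/def2-SVP and 7.3 kcal/mol at ωB97M-V/def2-TZVP: it moves by +5.2 kcal/mol. Of its class 453 steps are computed alike: for them that move has a median of +5.1 kcal/mol, and eight of ten lie between +4.1 kcal/mol and +6.2 kcal/mol: this step lies inside that span. The barrier at B3LYP-D3(BJ)/def2-SVP with the class's median added came within 1.1 kcal/mol of the barrier at ωB97M-V/def2-TZVP in eight of ten or more of these steps: allow for as much on a next step of the class. This step's own sum, 7.2 kcal/mol, misses its barrier at ωB97M-V/def2-TZVP by 0.1 kcal/mol: within the allowance.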